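Question: given only the structures of `N/C=C/O` and `[H]/N=C\C`, what would one forecast for the step that joins them to `CC1NC(N)C1O`, and what does the calculation give?

The forecaster thought at once of a thermal ring closure between two double bonds. The labelled reaction is `[H]/[N:1]=[CH:8]\C.N/[CH:3]=[CH:6]/O>>C[CH:8]1[NH:1][CH:3](N)[CH:6]1O`. As drawn, C8-C6 forms and N1-C3 forms, so a ring of four atoms closes, made of three carbons and one nitrogen. In the alkene, C3 bears the amino group and C6 bears the hydroxyl group. In the imine, C8 bears the methyl group and N1 bears a hydrogen.

The forecaster reasoned that a perfectly even closure of both bonds would be electronically disfavoured. It reasoned that polarity should rescue the step. The amino group on C3 was expected to push electron density onto C6, and C8 was expected to be the electrophilic end of the imine. The forecaster concluded that the attack of C6 on C8 should be the stronger interaction. Negative charge should then gather on N1, and C3 should be supported by its amino group. The closure of N1 onto C3 was expected to come behind the carbon-carbon bond, so its distance at the saddle point should still be long. For the barrier, the forecaster weighed the cost of closing a small ring with poor overlap against this push and pull. It reasoned that the lack of a solvent should leave the charge separation without support. The barrier was therefore expected to lie above that of an ordinary cycloaddition. The forecaster judged that one bond would be well along and the other only starting. It concluded that the transition state as a whole should be central.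

Now to the calculation, starting with names: partner A is `N/[CH:3]=[CH:6]/O`, which bears C3 and C6, and partner B is `[H]/[N:1]=[CH:8]\C`, which bears N1 and C8. The geometry of the saddle point comes next, where the reacting atoms form a ring of four atoms. The optimised structure has C8-C6 at 1.97 Å at the transition state. The forecast of 2.10 Å for C8-C6 is 0.13 Å longer than the calculated value and counts as a hit. The other new contact appears with N1-C3 at 2.23 Å. On this second distance, the forecast of 2.50 Å for N1-C3 is 0.27 Å longer than the calculated value. For reference, the finished ring shows C8-C6 at 1.55 Å at the product end of the path and N1-C3 at 1.48 Å.

How high is the climb? A convention is needed here: the level is B3LYP-D3(BJ)/def2-SVP in the gas phase and the energies are given in electronic energy, unless something else is named; a barrier is counted from the complex of the two partners. The calculation finds a 58.7 kcal/mol barrier in electronic energy above the complex of the two partners at B3LYP-D3(BJ)/def2-SVP in the gas phase. As to the height, the blind forecast of 32.0 kcal/mol for the barrier in electronic energy above the complex of the two partners at B3LYP-D3(BJ)/def2-SVP in the gas phase lies 26.7 kcal/mol under the calculated value. The two ends of the path are linked by a -11.1 kcal/mol reaction energy in electronic energy between the minima at the two ends of the path at B3LYP-D3(BJ)/def2-SVP in the gas phase. The cost of reaching the saddle point can be split between the molecules: the electronic distortion energy of partner A at B3LYP-D3(BJ)/def2-SVP in the gas phase, 16.1 kcal/mol, and that of partner B, 16.2 kcal/mol, are about the same. Between the two bent molecules the computation reports an electronic interaction energy of 18.1 kcal/mol between the two distorted partners at the transition state at B3LYP-D3(BJ)/def2-SVP in the gas phase.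

The frontier orbitals say in which direction electrons can move: the gap from the HOMO of partner B to the LUMO of partner A, 8.4 eV, is larger than the gap from the HOMO of partner A to the LUMO of partner B, 5.0 eV. Before charges and bond orders, one definition: the bond orders are of Wiberg's kind, in the IAO basis and the charges are IAO charges. In terms of charge, partner A has given up 0.29 e of charge at the transition state. On the imine nitrogen the analysis shows N1 with a charge of -0.44 e at the reactant end of the path and N1 with a charge of -0.70 e at the transition state.

How far have the bonds come at the saddle point? C8-C6 stands at 47% of its change in bond order, and N1-C3 stands at 23% of its change in bond order. The two former double bonds appear with a C6-C3 bond order of 1.11 and a C8-N1 bond order of 1.30. The path has a single stage. The two forming bonds have made 35% of their change in bond order on average at the transition state. Regarding the position of the saddle point along the path, the blind forecast that the transition state would be central does not hold: this is an early transition state.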